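What can be trusted before any calculation? Only the drawings. Each reactant, `CO[C:2]1=[N:3][C@H:9](C2OCCO2)[CH2:7]1` and `CO[C:2]1=[N:3][C@@H:9](c2ccoc2)[CH2:7]1`, holds a four-membered ring with a methoxy group on it. The ring atoms are C2, N3, C9 and C7, and the methoxy group sits on C2. The two reactants differ at C9, which carries a dioxolane ring in one member and a 3-furyl group in the other. Does that group sit where it can matter? C7-C9 breaks, and the varied group stands directly on C9, an atom that loses a bond. C2-N3 drops to a single bond, N3-C9 rises to a double bond, and C7-C2 rises to a double bond. The open chains `C=C(/N=C/C1OCCO1)OC` and `C=C(/N=C/c1ccoc1)OC` are what the step leaves behind.

What should such a group do? The forecaster reasoned that the 3-furyl ring should conjugate with C9 as C9 builds its double bond to N3. It argued that this help would reach the transition state and would be absent in the reactant. The saturated dioxolane ring should offer little such help. The forecaster judged that the 3-furyl member would have the lower barrier, and it guessed a size for the gap.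

What follows is electronic energy at ωB97M-V/def2-TZVP on geometries from B3LYP-D3(BJ)/def2-SVP in the gas phase wherever nothing else is named, with each barrier counted from the reactant at its lowest located minimum. The blind forecast that the 3-furyl member would have the lower barrier holds: the barrier in electronic energy above the reactant at its lowest located minimum at ωB97M-V/def2-TZVP//B3LYP-D3(BJ)/def2-SVP in the gas phase for the 1,3-dioxolan-2-yl member, 41.4 kcal/mol, is higher than that for the 3-furyl member, 33.8 kcal/mol. As for the size of the gap, the blind forecast of 3.0 kcal/mol for the gap by which the 3-furyl member would lie below the other, both barriers taken in electronic energy above the reactant at its lowest located minimum at ωB97M-V/def2-TZVP//B3LYP-D3(BJ)/def2-SVP in the gas phase, came out 4.6 kcal/mol too small. Taken from one member to the other, the barrier in electronic energy above the reactant at its lowest located minimum at ωB97M-V/def2-TZVP//B3LYP-D3(BJ)/def2-SVP in the gas phase of the 3-furyl member lies 7.6 kcal/mol below that of the 1,3-dioxolan-2-yl member.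

A gap between two barriers still leaves open what the two transition states look like. The bond to ask about now is C7-C9, the one that ends on the atom with the varied group. How long is it at the saddle point, and how far has it changed? The bond orders are of Wiberg's kind, in the IAO basis, at B3LYP-D3(BJ)/def2-SVP. The two members are about the same in the C7-C9 distance and the share of its change in bond order that C7-C9 has made, all at the transition state. Where on the path does each saddle point stand? The transition state is central in both members.

What remains to be checked is the end of the step. The calculation compares the open chains with their ring reactants: the reaction energy in electronic energy between the separate, relaxed molecules of the two sides at ωB97M-V/def2-TZVP//B3LYP-D3(BJ)/def2-SVP in the gas phase for the 1,3-dioxolan-2-yl member, 9.1 kcal/mol, is higher than that for the 3-furyl member, 0.9 kcal/mol. And does the barrier gap hang on the energy method? At the level of the geometries, the barrier in electronic energy above the reactant at its lowest located minimum at B3LYP-D3(BJ)/def2-SVP in the gas phase for the 3-furyl member, 28.7 kcal/mol, is lower than that for the 1,3-dioxolan-2-yl member, 38.1 kcal/mol.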